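The question is which bonds change in `C[B:4](C)[C@H:6]1[CH:7]=[CH:8][CH:5]=[C:3]1c1ccncc1>>C[B:4](C)[C@@H:7]1[CH:6]=[C:3](c2ccncc2)[CH:5]=[CH:8]1` and how high the barrier of this step stands. On the left, boron B4 bears two methyl groups and is bonded to the ring carbon C6, which also bears one hydrogen. One ring neighbour of C6 is C3, which bears a pyridine ring joined through the carbon para to that ring's nitrogen; the other ring neighbour is C7, which bears one hydrogen. As drawn, from left to right, this step is a [1,5]-sigmatropic shift of a boryl group around a cyclopentadiene ring. The ring of the reactant holds five carbon atoms, and four of them make up the diene. Its two ring double bonds are C7-C8 and C5-C3, joined by the single bond C8-C5, and C6 is the saturated ring carbon, with single bonds to C3 and C7. C8 and C5 each bear one hydrogen, and C3 bears none. The boron has three bonds, two to methyl carbons and one to C6. The pyridine nitrogen has no bond to boron as drawn. Two bonds to boron change: the new bond B4-C7 forms and B4-C6 breaks. Within the ring, C6-C3 rises to a double bond and C8-C5 rises to a double bond, while C7-C8 drops to a single bond and C5-C3 drops to a single bond. In the product `C[B:4](C)[C@H:7]1[CH:8]=[CH:5][C:3](c2ccncc2)=[CH:6]1`, C7 is the saturated ring carbon and bears the boron with its two methyl groups, and C3, with its pyridine ring, is no ring neighbour of C7. Electronic energies in the gas phase, barriers from the reactant at its lowest located minimum; both levels on geometries from B3LYP-D3(BJ)/def2-SVP. This step's barrier is 5.3 kcal/mol at B3LYP-D3(BJ)/def2-SVP and 6.0 kcal/mol at B3LYP-D3(BJ)/def2-TZVP: it moves by +0.7 kcal/mol. Of its class 44 steps are computed alike: for them that move has a median of +0.7 kcal/mol, and eight of ten lie between +0.3 kcal/mol and +0.8 kcal/mol: this step lies inside that span. What to allow for on a next step of this class computed alike: 0.4 kcal/mol around the barrier at B3LYP-D3(BJ)/def2-SVP with the class's median added, as in eight of ten or more of these steps. For this step the sum is 6.0 kcal/mol and the barrier at B3LYP-D3(BJ)/def2-TZVP 6.0 kcal/mol: 0.0 kcal/mol apart, within the allowance; without the median added the miss is 0.7 kcal/mol; this step is itself among the 44 steps counted.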